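Exam question: which bonds are new and which are gone between the two sides of the step `COc1ccc([C:9](=[CH2:7])[CH2:4][O:5][C:8](C)=[S:3])cc1>>COc1ccc([C:9]([CH2:7][S:3][C:8](C)=[O:5])=[CH2:4])cc1`, and what sits at its reacting atoms?

The drawing puts a methoxyphenyl ring on C9, with its methoxy group para to C9, and a methyl group on C8. C4 and C7 are methylene carbons, one at each end of the three-carbon allylic unit C4, C9, C7. As drawn, from left to right, this step is a [3,3] rearrangement of an O-allylic thiono compound to the S-allylic thiolo compound, drawn as one step.

The reactant `[CH2:7]=[C:9]([CH2:4][O:5][C:8](C)=[S:3])c1ccc(OC)cc1` is a thionoacetate: its thiocarbonyl carbon C8 is tied through O5 to the allylic carbon C4, and its alkene ends in C7. The product `[CH2:4]=[C:9]([CH2:7][S:3][C:8](C)=[O:5])c1ccc(OC)cc1` is a thioacetate: its carbonyl carbon C8 is tied through S3 to the allylic carbon C7, and its alkene ends in C4. On the product side S3-C7 is the new bond, joining sulfur to the carbon that ended the alkene on the reactant side. O5-C4 is gone, and with it the link between oxygen and the allylic carbon of the reactant. C8-O5 rises to a double bond and S3-C8 drops to a single bond. C4-C9 rises to a double bond and C9-C7 drops to a single bond.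

Throughout this class one molecule becomes another; energies, geometries and harmonic frequencies alike come from B3LYP-D3(BJ)/def2-SVP, gas phase; for both reaction energies the reactant side's energy is taken off the product side's: a difference between the reactant and the product, each at its lowest located minimum; each species counts as an ideal gas at 1 atm, 298.15 K. For this step the calculation gives a reaction energy of -13.1 kcal/mol in electronic energy and of -14.2 kcal/mol in free energy: its correction is -1.1 kcal/mol. By itself the entropy term is -0.3 kcal/mol: no molecule is gained or lost, so little free motion is traded for vibration or back; beside the entropy term stands -0.8 kcal/mol of zero-point energy and thermal enthalpy. Class aside, over 14,077 computed steps in which one molecule becomes another, none larger than 26 non-hydrogen atoms, the correction has a median of 0.0 kcal/mol, and four in five lie between -1.7 kcal/mol and +2.8 kcal/mol; for a step whose class is not counted, that gives: the electronic reaction energy as it stands, margin 2.8 kcal/mol. Within the class, over 344 counted steps, the correction has its median at -1.0 kcal/mol; -1.8 kcal/mol to -0.2 kcal/mol holds four of five; this step's own correction lies inside that range. Knowing the class sharpens the estimate: take 1.0 kcal/mol off the electronic reaction energy of a further step to reach the one in free energy, margin 0.8 kcal/mol, that range's farthest reach from its median; what the margin covers is the correction's spread, not the error of a reaction energy. Here the rule by the count of molecules leaves -13.1 kcal/mol as it stands, and the calculation gives -14.2 kcal/mol: a gap of 1.1 kcal/mol, inside that rule's margin of 2.8 kcal/mol. By the class's median, -13.1 kcal/mol less 1.0 kcal/mol, the estimate for this step is -14.1 kcal/mol: a gap of 0.1 kcal/mol to the computed -14.2 kcal/mol, inside the class's margin of 0.8 kcal/mol; the nearer estimate is the class's.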